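`COC[NH2+:3][BH3-:1].CC/[CH:9]=[N:7]/C`

Two bonds have to be made, H3-N7 and H1-C9, and two broken, H3-N3 and B1-H1, in this reaction: `COC[NH2+:3][BH3-:1].CC/[CH:9]=[N:7]/C>>COC[NH:3][BH2:1].CC[CH2:9][NH:7]C`. The step drawn here, read from left to right, is a transfer of two hydrogens from an amine borane to an imine. The amine borane, `[BH3-:1][NH2+:3]COC`, is drawn with a positive charge on N3 and a negative charge on B1. N3 carries a methoxymethyl group, H3 and one further hydrogen; B1 carries H1 and two further hydrogens. The imine, `CC/[CH:9]=[N:7]/C`, has a double bond between C9 and N7, with an ethyl group and one hydrogen on C9 and a methyl group on N7. C9-N7 drops to a single bond. The boron product, `[BH2:1][NH:3]COC`, is drawn with no formal charge on N3 or B1. The amine product is `CC[CH2:9][NH:7]C`: C9 now has two hydrogens and belongs to a propyl chain, and N7 carries that chain, the methyl group and the former H3. Nothing was optimised in a solvent model: the gas-phase geometries are kept, and the energy in such a model is computed on them as they are; the barriers told here are electronic energies, all at B3LYP-D3(BJ)/def2-SVP; the zero of every barrier is the separated molecules. This step's barrier is 6.3 kcal/mol in the gas phase and 13.6 kcal/mol in a conductor-like polarizable continuum model of acetonitrile; that makes a shift of +7.3 kcal/mol. With 117 steps of this class counted, the median of the shifts is +9.4 kcal/mol, and +6.9 kcal/mol to +11.1 kcal/mol is the span of eight in ten; this step, itself counted, lies within that span. When a further step of the class is taken up, the class's rule gives that step's barrier in the conductor-like model of acetonitrile as the one in the gas phase plus 9.4 kcal/mol, the margin being 2.5 kcal/mol, the farthest that the span runs from its median; the margin speaks of the shift alone and leaves open whether the continuum model is right. For the step at hand, 6.3 kcal/mol plus 9.4 kcal/mol gives 15.7 kcal/mol, beside 13.6 kcal/mol computed in the conductor-like model of acetonitrile, so that 2.1 kcal/mol lies between the two, inside the margin; with nothing added the gap would be 7.3 kcal/mol. On the same geometries the more reliable ωB97M-V/def2-TZVP gives this step a gas-phase barrier of 13.8 kcal/mol.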